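Begin at the reactant end of the path, before any bond has started to change, and read what is drawn: `COC(=O)[C:1]#[N+:5][N-:9]C.FC(F)(F)OC[C:7]#[CH:6]>>COC(=O)[c:1]1[n:5][n:9](C)[c:7](COC(F)(F)F)[cH:6]1`. Take the left partner. C1 carries the ester group and is triply bonded to N5, which bears the formal positive charge. N5 is joined to N9, which bears the formal negative charge and a methyl group. Now take the right partner. You have a terminal alkyne: C6 carries a hydrogen and is triply bonded to C7, and C7 carries a methylene group whose oxygen leads on to the trifluoromethyl group.

The step drawn here, read from left to right, is a 1,3-dipolar cycloaddition of a nitrile imine to an alkyne.

Now turn to the right-hand side of the arrow. You see a five-membered ring with two nitrogens side by side. Two bonds form, C1-C6 and N9-C7. The ester group stays on C1, the methyl group stays on N9, the side chain stays on C7, and C6 keeps its hydrogen. C1-N5 and C6-C7, drawn triple on the left, are ring bonds on the right.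

You need two conventions for what comes. Energies are given in electronic energy at B3LYP-D3(BJ)/def2-SVP in the gas phase and a barrier is counted from the complex of the two partners, unless something else is named. Bond orders are Wiberg bond orders in the IAO basis and charges are IAO charges.

Where on the path does the transition state lie? The transition state comes at 17% of the stretch of the path in which the bonds change. How far have the forming bonds changed there? The two forming bonds have made 14% of their change in bond order at the transition state, on average: by that measure (under 40% early, over 60% late) it is early; where it lies on the way, in per cent of the stretch, is another measure. And how high is the transition state? The calculation gives a 7.3 kcal/mol barrier at B3LYP-D3(BJ)/def2-SVP in the gas phase, in electronic energy, above the complex of the two partners. Right beside it stands a 10.1 kcal/mol barrier at ωB97M-V/def2-TZVP//B3LYP-D3(BJ)/def2-SVP in the gas phase, in electronic energy, above the complex of the two partners.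

Now watch the two new bonds as a pair. Do they change together or one after the other? Along the path N9-C7 lags behind C1-C6. In numbers, C1-C6 has made half of its change by 40% of the stretch of the path in which the bonds change, while N9-C7 has made half of its change by 59% of that stretch.

Put your finger on C1 and C6, and then on N9 and C7, at the next stop. 48% into the stretch of the path in which the bonds change, the electronic energy at B3LYP-D3(BJ)/def2-SVP in the gas phase stands at 11.8 kcal/mol below the complex of the two partners; C1-C6 is 1.72 Å long (bond order 0.83), N9-C7 is 2.28 Å long (0.48). Stay with C1-C6 and N9-C7 for one stop beyond that. 99% into that stretch the energy stands at -81.8 kcal/mol; C1-C6 is 1.44 Å long (bond order 1.25), N9-C7 is 1.46 Å long (1.16). The path goes on beyond the point at 99% of that stretch: the energy there is still 27.5 kcal/mol above the minimum at the product end of the path. Over the whole step you have a reaction energy of -109.3 kcal/mol at B3LYP-D3(BJ)/def2-SVP in the gas phase, in electronic energy, between the minima at the two ends of the path.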